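How much of the barrier to a ring closure hangs on a single group at the end of an azide? Let us put the reaction on the board, with the isopropyl member drawn: `CC(C)[N:6]=[N+:7]=[N-:4].FC(F)(F)[C:1]#[N:8]>>CC(C)[n:6]1[n:7][n:4][n:8][c:1]1C(F)(F)F`. The azide `CC(C)[N:6]=[N+:7]=[N-:4]` meets the nitrile `[N:8]#[C:1]C(F)(F)F`, and the product `CC(C)[n:6]1[n:7][n:4][n:8][c:1]1C(F)(F)F` carries a five-membered ring of four nitrogens and one carbon. Two bonds form, N6-C1 and N4-N8.

Now we make one change. The isopropyl group on N6 gives way to a 4-(trifluoromethyl)phenyl group, and the azide becomes `[N-:4]=[N+:7]=[N:6]c1ccc(C(F)(F)F)cc1`. The nitrile stays as it is. The changed group sits directly on N6, one of the atoms that takes on a new bond. Two things are open. How far does the barrier move? And what do the two new bonds look like at each transition state?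

For everything that comes next, the level is ωB97M-V/def2-TZVP//B3LYP-D3(BJ)/def2-SVP in the gas phase and the energies are given in electronic energy, unless something else is named; a barrier is counted from the separated molecules. In the calculation, going from the isopropyl member to the 4-(trifluoromethyl)phenyl member raises the barrier in electronic energy above the separated molecules at ωB97M-V/def2-TZVP//B3LYP-D3(BJ)/def2-SVP in the gas phase by 4.3 kcal/mol, from 17.0 kcal/mol to 21.3 kcal/mol.

We turn to the transition states and stay with the atom we changed. The group stands on N6. The bond to ask about next is N6-C1. The optimised structures carry N6-C1 measuring 1.88 Å at the transition state of the isopropyl member and N6-C1 measuring 1.91 Å at the transition state of the 4-(trifluoromethyl)phenyl member.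

Now the other new bond, N4-N8, at the opposite end of the azide unit, where N4 meets the nitrile nitrogen N8. How long is it in each member? N4-N8 at the transition state of the isopropyl member, 2.23 Å, is longer than that bond at the transition state of the 4-(trifluoromethyl)phenyl member, 2.10 Å.

Lengths give us one view, and bond orders give us another. The bond orders are of Wiberg's kind, in the IAO basis, at B3LYP-D3(BJ)/def2-SVP. With that in hand, the two members are about the same in the share of its change in bond order that N6-C1 has made and the share of its change in bond order that N4-N8 has made, all at the transition state. The transition state is early in both members.

We keep that on the board and walk to the other end of the path. Where does each member finish once the ring stands? Here the calculation has the closed ring for both, and the reaction energy in electronic energy between the separate, relaxed molecules of the two sides at ωB97M-V/def2-TZVP//B3LYP-D3(BJ)/def2-SVP in the gas phase for the isopropyl member, -41.4 kcal/mol, is lower than that for the 4-(trifluoromethyl)phenyl member, -34.0 kcal/mol.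

Both distances now stand on the board beside the two barriers. Which distance at the transition state goes with the barrier in this pair?

In this pair the lower barrier in electronic energy above the separated molecules at ωB97M-V/def2-TZVP//B3LYP-D3(BJ)/def2-SVP in the gas phase goes with the longer N4-N8 distance at the transition state.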